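`O=[C:6]([CH:9]=[N+:7]=[N-:4])[CH2:5]C1OCCO1`

Note to self on this diazo ketone, reading the groups straight off the drawing. The carbonyl carbon C6 is bonded to the diazo carbon C9 and to the methylene carbon C5: `O=[C:6]([CH:9]=[N+:7]=[N-:4])[CH2:5]C1OCCO1>>[N:4]#[N:7].O=[C:6]=[CH:9][CH2:5]C1OCCO1`. As drawn, from left to right, this step is a Wolff rearrangement.

One molecule stands on the left. C9 bears one hydrogen and a double bond to N7, and N7 bears a double bond to the terminal N4. As drawn, N7 carries the formal positive charge and N4 the formal negative one. C6 bears the carbonyl oxygen and no hydrogen. C5 bears two hydrogens and a ring carbon that sits between two oxygens. That ring is five-membered: this carbon, the two oxygens and two methylene carbons. None of the ring's bonds is on the list of changes, and each hydrogen stays on its carbon.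

Now the bonds, going left to right. C9-N7 breaks, and the two nitrogens leave the molecule as a unit. C5-C6 breaks and C5-C9 forms in the same step, so the methylene carbon ends up on the former diazo carbon. C6-C9 rises to a double bond. N7-N4 rises to a triple bond.

Two molecules stand on the right. One is neutral dinitrogen, made of N7 and N4, with both formal charges gone. The other is a ketene: C6 now bears two double bonds, one to its oxygen and one to C9, and C9 now bears C5 and its hydrogen.

B3LYP-D3(BJ)/def2-SVP, gas phase, for energies, geometries and harmonic frequencies alike; in this class one molecule passes through the saddle point, and both barriers count from the reactant at its lowest located minimum. Vibrations keep half a quantum each even at absolute zero: the zero-point energy; its change on the way to the saddle point goes into the barrier. This reaction's barrier: 44.4 kcal/mol in electronic energy, 40.4 kcal/mol with zero-point energy; the correction is -4.0 kcal/mol. In the 104 reactions counted for this class the median correction is -3.6 kcal/mol, four in five from -3.9 kcal/mol to -3.3 kcal/mol. For a further reaction of the class: its electronic barrier less 3.6 kcal/mol, margin 0.3 kcal/mol: enough in at least four of five counted reactions. 44.4 kcal/mol less 3.6 kcal/mol leaves 40.8 kcal/mol; computed: 40.4 kcal/mol; the gap, 0.4 kcal/mol, lies outside the margin. This step's electronic barrier is better taken from ωB97M-V/def2-TZVP, which on the same geometries gives 32.4 kcal/mol.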